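Looking at `N/[C:4]([N:9]1C[CH2:7]1)=[N:6]\O` next to `N[C:4]1=[N:9]C[CH2:7][N:6]1O`, the forecaster thought at once of an intramolecular substitution that expands a ring. Let us put both structures on the board and read them ourselves. In the reactant, N9 sits in a three-membered ring and is bonded to C4; C4 is drawn with a double bond to N6, and N6 bears a hydroxyl group. In the product a five-membered ring holds C4, N9, C7 and N6, and the hydroxyl group sits on a ring nitrogen. Between the two pictures, C7-N9 breaks and C7-N6 forms. As drawn, N6-C4 drops to a single bond and C4-N9 rises to a double bond. The four reacting atoms, C4, N6, C7 and N9, make up a four-membered ring at the saddle point.

Now the reasoning from the structures alone. The forecaster reasoned that the small ring weakens the departing bond. It reasoned that the lone pair on N9 would feed into the pi system at C4 as the bond lengthens, and that this should help N9 to leave. The forecaster judged N6 to be only a middling nucleophile, since it thought the hydroxyl group would pull electron density from a neutral nitrogen. The forecaster argued that the geometry demanded for the attack inside a closing ring should cost energy, and that a neutral, uncatalysed substitution should add to that cost. It expected the opening of the small ring and the help from the amidine unit to keep the barrier under that of an ordinary neutral substitution. From all this the forecaster pictured a substitution-like saddle point, and it expected the two partial bonds to C7 to be alike in length. The forecaster concluded that the transition state should be central.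

We turn to the geometry at the saddle point. The calculation gives lengths of 2.12 Å for C7-N9 and 2.34 Å for C7-N6 at the transition state. For what follows, by bond order is meant the Wiberg bond order in the IAO basis, by charge the IAO charge, at B3LYP-D3(BJ)/def2-SVP on the data set's geometries. At C7 the calculation finds a bond order of 0.48 for C7-N9 at the transition state and a bond order of 0.28 for C7-N6. On how far each has come: C7-N9 has made 52% of its change in bond order, and C7-N6 has made 27% of its change in bond order. Across the pair, on average the two forming and breaking bonds stand at 39% of their change in bond order. The amidine part of the four-membered ring shows a bond order of 1.47 for N6-C4 and a bond order of 1.27 for C4-N9. The charges there come out as -0.39 e on N9, -0.25 e on N6 and -0.14 e on C7.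

How high does this saddle point stand? A word on conventions: unless something else is named, an energy here is an electronic energy at B3LYP-D3/TZVP in the gas phase, and a barrier is counted from the reactant as the data set optimised it on its own. The RGD1 data set gives the energies, at B3LYP-D3/TZVP; ours, on the set's geometries, are the bond orders and charges, at B3LYP-D3(BJ)/def2-SVP; the set assigned the saddle point to this reaction with a trained classifier, and it reports no path followed from it at a DFT level. The data set lists this step in the opposite direction: the side told here as the reactant is the one that it lists as the product, and the barrier told here is counted from the data set's own energies of the saddle point and of that side. For the ring expansion the calculation gives a barrier of 46.6 kcal/mol in electronic energy at B3LYP-D3/TZVP in the gas phase (above the reactant as the data set optimised it on its own). Between the two sides it gives a -21.9 kcal/mol reaction energy in electronic energy at B3LYP-D3/TZVP in the gas phase (between the molecules of the two sides, each as the data set optimised it on its own). For the way back we then have a 68.5 kcal/mol reverse barrier in electronic energy at B3LYP-D3/TZVP in the gas phase (above the product as the data set optimised it on its own).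

We can now go down the board item by item. On the breaking bond: the blind forecast of 2.05 Å for C7-N9 at the transition state is 0.07 Å shorter than the calculated value and counts as a hit. On the forming bond: the forecast of 2.05 Å for C7-N6 is 0.29 Å shorter than the calculated value. On the position of the saddle point: the blind forecast that the transition state would be central does not hold: this is an early transition state. On the barrier: the blind forecast of 38.0 kcal/mol for the barrier in electronic energy at B3LYP-D3/TZVP in the gas phase (above the reactant as the data set optimised it on its own) lies 8.6 kcal/mol under the calculated value.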